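`[nH]1c(nc2ccccc12)CSc1[n:9]([NH2:1])[c:7](-[c:3]2[cH:5]ccc[c:6]2[Cl:2])[n:8]n1`

The moving part is the bond C7-C3, the single link between a five-membered triazole ring and a six-membered benzene ring. The whole molecule is this: `[nH]1c(nc2ccccc12)CSc1[n:9]([NH2:1])[c:7](-[c:3]2[cH:5]ccc[c:6]2[Cl:2])[n:8]n1`. Read from the axis outward, C7 belongs to the triazole, whose ring holds three nitrogen atoms, N8 and N9 among them, and C3 belongs to the benzene ring. A sulfur atom sits on the triazole carbon across the ring from C7. That sulfur carries a methylene group, and the methylene group ends in a benzimidazole, a five-membered ring fused to a six-membered one.

The motion is the passage of two linked aromatic rings through a common plane. Of the four atoms beside the axis, N8 is bare, N9 bears an amino group, C5 bears a hydrogen and C6 bears a chlorine. Both geometries and energies were computed with a neural network potential, OrbMol v2.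

The drawing leaves several questions open. How far are the two rings turned from each other at rest, and how far do they turn on the way over? Which atoms face each other as the rings pass? Which comes nearer its partner, the amino group or the chlorine? Does the axis bond stretch under the load, and does the angle at C3 open? What does the passage cost, and do start and end lie level?

For the labels, N1 is the amino nitrogen, H5 the hydrogen on C5, and Cl2 the chlorine on C6.

The angle between the two ring planes goes from about 60° in the starting form to 0° at the top of the barrier and to about 60° in the final form. In the flat form N9 lines up with C5, and N8 with C6. Only this passage was computed, not the one that brings N9 past C6. The torsion angle N9-C7-C3-C6 measures 180° at the top of the barrier. On the edge where N9 faces C5, the closest contact at the top of the barrier is N1···H5 at 2.18 Å. Where N8 passes C6, N8···Cl2 closes to 2.88 Å at the top of the barrier. In the starting form C7-C3 is 1.47 Å, at the top of the barrier 1.48 Å, in the final form 1.47 Å. At the top of the barrier the angle C7-C3-C5 comes to 120°; it is 119° in the starting form and 119° in the final form.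

The energies complete the answer. The scale is gas-phase electronic energy, from the starting minimum. The passage crosses a saddle point 7.4 kcal/mol above the start. One starting conformer stands behind the barrier. End minus start comes to 0.1 kcal/mol, and the two count as level. The potential was fitted to ωB97M-V/def2-TZVPD.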